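`COc1ccc([N:8]=[N+:1]=[N-:9])cc1.C1[CH:4]=[CH:6]1`

A para-methoxyphenyl group sits on N8, the azide nitrogen bonded to the benzene ring, and a methylene group sits next to C4 and C6, the two alkene carbons of cyclopropene, as drawn in `COc1ccc([N:8]=[N+:1]=[N-:9])cc1.C1[CH:4]=[CH:6]1>>COc1ccc([N:8]2[N:1]=[N:9][C@H:6]3C[C@@H:4]23)cc1`.

The step drawn here, read from left to right, is a 1,3-dipolar cycloaddition of an azide to an alkene.

The first molecule is an aryl azide. Its chain of three nitrogens runs N8, N1, N9: N8 is bonded to a carbon of the benzene ring, N1 carries the formal positive charge, and N9, at the free end of the chain, carries the formal negative charge. The methoxy group stands on the benzene ring para to the azide. The second molecule is cyclopropene, a ring of three carbons. C4 and C6 are joined by the double bond, each bears one hydrogen, and each is bonded to the ring methylene carbon, which carries no label. Beyond that hydrogen, neither alkene carbon bears a substituent. The new bonds link the two end nitrogens of the azide to the two alkene carbons: N8-C4 forms and N9-C6 forms. N8-N1 drops to a single bond, and C4-C6 drops to a single bond. N1-N9 is drawn as a double bond on both sides of the arrow. At the saddle point the reacting atoms N8, N1, N9, C6 and C4 form a ring of five atoms. The product holds a new five-membered ring of three nitrogens and two carbons, fused at C4-C6 to the three-membered ring of the former cyclopropene. It carries no formal charges; N8 bears the aryl group, and C4 and C6 are stereocentres, each with one hydrogen.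

B3LYP-D3(BJ)/def2-SVP, gas phase, for energies, geometries and harmonic frequencies alike; in this class two molecules meet at the saddle point, and both barriers count from the separated molecules. Added here is the change in zero-point energy, the energy that a molecule's vibrations keep even at absolute zero. A correction of +0.9 kcal/mol leads from 9.0 kcal/mol in electronic energy to 9.9 kcal/mol with zero-point energy. In the 470 reactions counted for this class the median correction is +1.1 kcal/mol, four in five from +0.9 kcal/mol to +1.4 kcal/mol. Adding 1.1 kcal/mol to the electronic barrier of each of these reactions gave the one with zero-point energy to within 0.3 kcal/mol in at least four cases in five: the margin to keep. This reaction's own sum, 10.1 kcal/mol, misses the computed 9.9 kcal/mol by 0.2 kcal/mol: inside the margin.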